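The forecaster could see the two drawn reactants, the drawn product, the list of bonds that change and the level of the calculation; no energy, length or bond order was in view. The reactants are `O[CH:9]=[O:2]` and `O=[N:7][CH3:8]`, and the product is the single molecule `O=[N:7][O:2][CH:9](O)[CH3:8]`. In the reactants, C8 is the methyl carbon bonded to N7, and O2 is doubly bonded to C9, which also carries a hydroxyl group. In the product, C8 is bonded to C9, and O2 stands between C9 and N7. Set side by side, the drawings show that C9-C8 forms, O2-N7 forms and C8-N7 breaks, while C9-O2 drops to a single bond. The four reacting atoms C9, O2, N7 and C8 make up a ring of four atoms at the saddle point.

The forecaster reasoned that a saturated methyl carbon would have to hold partial bonds to two centres at once. It reasoned that such an alkyl shift should be intrinsically costly, and that a four-membered ring would give poor orbital overlap. The forecaster judged, mistakenly, that the hydroxyl group on C9 would do little to stabilise any charge that develops there; a hydroxyl group strongly stabilises positive charge on the carbon that bears it. The forecaster thought that N7 could take up some electron density from O2, and that this would help the new nitrogen-oxygen bond. The forecaster held that the product would be worth about as much as the reactants, and that this balance should put the transition state in the middle. Both carbon bonds were therefore expected to be long and partial at the saddle point, and the forming carbon-carbon bond was expected to be the longer of the two. The barrier was expected to be very high.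

The geometry comes before the energies. At the saddle point the calculation gives lengths of 2.10 Å for C9-C8 and 1.89 Å for O2-N7 and 2.23 Å for C8-N7 at the transition state. The guess that C9-C8 would be longer than C8-N7 did not hold. For what these distances hold in bonding, the charges are IAO charges and the bond orders are of Wiberg's kind, in the IAO basis, at B3LYP-D3(BJ)/def2-SVP on the data set's geometries. The calculation gives a C9-C8 bond order of 0.44 at the transition state, an O2-N7 bond order of 0.41 and a C8-N7 bond order of 0.34. The carbonyl bond is described by a C9-O2 bond order of 1.34. On how far each bond has come: C9-C8 has made 44% of its change in bond order, O2-N7 has made 36% of its change in bond order, and C8-N7 has made 68% of its change in bond order. On the breaking bond against each forming bond: at the transition state, C8-N7 is further along than C9-C8, and at the transition state, O2-N7 is less advanced than C8-N7. As an average, the three forming and breaking bonds have made 49% of their change in bond order on average at the transition state, and the calculation gives a synchronicity of 0.81 at the transition state. The charges on the migrating carbon and its old partner come out as -0.50 e on C8 at the transition state and 0.26 e on N7. Those on the carbonyl pair come out as -0.43 e on O2 and 0.35 e on C9.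

The remaining question is how high the four-membered ring stands. For the energies, what follows is electronic energy at B3LYP-D3/TZVP in the gas phase wherever nothing else is named, with each barrier counted from the separate reactants, each as the data set optimised it on its own. The energies are the RGD1 data set's own, at B3LYP-D3/TZVP; the set assigned the saddle point to this reaction with a trained classifier and reports no path followed from it at a DFT level; bond orders and charges are ours, at B3LYP-D3(BJ)/def2-SVP on the data set's geometries. The calculation gives a barrier of 53.0 kcal/mol in electronic energy at B3LYP-D3/TZVP in the gas phase (above the separate reactants, each as the data set optimised it on its own). For the balance of the two sides it gives a reaction energy of 1.2 kcal/mol in electronic energy at B3LYP-D3/TZVP in the gas phase (between the molecules of the two sides, each as the data set optimised it on its own). For the back reaction it gives a reverse barrier of 51.8 kcal/mol in electronic energy at B3LYP-D3/TZVP in the gas phase (above the product as the data set optimised it on its own).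

The verdicts are taken item by item. On the height: the blind forecast of 60.0 kcal/mol for the barrier in electronic energy at B3LYP-D3/TZVP in the gas phase (above the separate reactants, each as the data set optimised it on its own) came out 7.0 kcal/mol too high. On the forming carbon-carbon bond: the blind forecast of 2.15 Å for C9-C8 at the transition state came out 0.05 Å too long, which counts as a hit. On the breaking carbon-nitrogen bond: the forecast of 2.05 Å for C8-N7 came out 0.18 Å too short. On the place of the saddle point between the two sides: the blind forecast that the transition state would be central holds: the transition state is central.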